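Which bonds have to be made and broken, and between which labelled atoms, in the step `CO[C@H:9]1[C:6](=O)[CH:3]=[C:4]1c1ccc(C#N)cc1>>CO/[CH:9]=[C:4](/c1ccc(C#N)cc1)[CH:3]=[C:6]=O`?

The step drawn here, read from left to right, is an electrocyclic ring opening of a cyclobutenone to a vinylketene.

One bond has to be broken, C6-C9, and no bond has to be made between atoms that are unconnected on the left; the remaining work is a change of bond order among atoms that stay connected. The reactant holds a four-membered carbocycle of C3, C4, C6 and C9. C6 is the carbonyl carbon of this ring, bonded to its oxygen, to C3 and to C9. C3 carries one hydrogen and stands in a double bond to C4. C4 carries a phenyl ring, and that phenyl ring has a cyano group in the para position. C9 carries one hydrogen and a methoxy group, is bonded to C4 and C6, and is the one stereocentre of the molecule.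

Three bond orders change beside the bond that is lost. C6-C9, a single bond between the carbonyl carbon and the methoxy-bearing carbon, breaks. C6-C3 rises to a double bond. C4-C9 rises to a double bond. C3-C4 drops to a single bond. The cyano group, the phenyl ring and the methoxy group keep their bonds on both sides of the arrow.

The product is an open chain. New in it is a ketene unit, in which C6 bears C3 and the oxygen, with a double bond to each. Also new is an enol ether double bond, in which C9 bears one hydrogen and the methoxy group, and C4 bears the cyanophenyl ring and C3. C9 is a stereocentre on the left and none on the right, and the drawn geometry of its double bond sets the methoxy group trans to the cyanophenyl ring.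

B3LYP-D3(BJ)/def2-SVP for energies, geometries and harmonic frequencies alike, an ideal gas at 298.15 K and 1 atm; in this class one molecule passes through the saddle point, and barriers count from the reactant at its lowest located minimum.

From electronic to Gibbs free energy a barrier adds three changes: zero-point energy, thermal enthalpy, and entropy times minus the temperature.

The barrier goes from 32.8 kcal/mol in electronic energy to 30.9 kcal/mol in free energy: by -1.9 kcal/mol.

In the 606 reactions counted for this class the median correction is -1.8 kcal/mol, four in five from -2.4 kcal/mol to -1.3 kcal/mol; here it lies inside that range.

Taking 1.8 kcal/mol off the electronic barrier of each of these reactions gave the one in free energy to within 0.6 kcal/mol in at least four cases in five: the margin to keep.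

For this reaction the median correction gives 31.0 kcal/mol, the computed barrier 30.9 kcal/mol: a gap of 0.1 kcal/mol, inside the margin.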